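Which groups sit on the reacting atoms of `O=[C:4]1[CH2:1][CH:7](c2ccccc2F)[CH2:6]1`? The reactant is a four-membered ring of carbon atoms. C4 carries the carbonyl oxygen. C7, across the ring from C4, carries one hydrogen and an ortho-fluorophenyl group, with the fluorine on the aromatic carbon next to the one bonded to C7. C1 and C6 are methylene groups with two hydrogens each, and each stands between C4 and C7. The reaction as drawn is `O=[C:4]1[CH2:1][C@@H:7](c2ccccc2F)[CH2:6]1>>O=[C:4]=[CH2:1].Fc1ccccc1[CH:7]=[CH2:6]`.

As drawn, from left to right, this step is a [2+2] cycloreversion of a cyclobutanone to a ketene and an alkene.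

Which bonds of the ring are lost? Two bonds break, C1-C7 and C6-C4. These two share no atom and lie on opposite sides of the ring.

What is new in the two products? C1-C4 rises to a double bond. C4 now has two double bonds, one to oxygen and one to C1, in the ketene `C=C=O`. C7-C6 rises to a double bond in the alkene `[CH2:6]=[CH:7]c1ccccc1F`, where C7 bears the aromatic ring and one hydrogen, and C6 is a methylene end.

Electronic energies in the gas phase, barriers from the reactant at its lowest located minimum; both levels on geometries from B3LYP-D3(BJ)/def2-SVP.

This step's barrier is 40.7 kcal/mol at B3LYP-D3(BJ)/def2-SVP and 36.9 kcal/mol at B3LYP-D3(BJ)/def2-TZVP: it moves by -3.8 kcal/mol. The 44 steps of its class computed alike show -3.5 kcal/mol in the median for that change, eight of ten between -4.3 kcal/mol and -3.1 kcal/mol: this step lies inside that span. In eight of ten or more of these steps the class's median, added to the barrier at B3LYP-D3(BJ)/def2-SVP, gave the barrier at B3LYP-D3(BJ)/def2-TZVP to within 0.8 kcal/mol: on a next step of the class computed alike allow for that much. Left as it stands, this step's 40.7 kcal/mol at B3LYP-D3(BJ)/def2-SVP lies 3.8 kcal/mol from its barrier at B3LYP-D3(BJ)/def2-TZVP; the class's median added gives a sum of 37.2 kcal/mol, 0.3 kcal/mol away: within the allowance. This step is one of the 44 steps counted. On the same geometries the more reliable ωB97M-V/def2-TZVP gives this step a barrier of 49.2 kcal/mol.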